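`CC[c:5]1o[cH:4][cH:1][cH:8]1.C/[N:7]=[CH:3]/C1CC1`

I start with the ring of the reacting atoms at the saddle point: six atoms, C5, C8, C1, C4, N7 and C3. I write the step down: `CC[c:5]1o[cH:4][cH:1][cH:8]1.C/[N:7]=[CH:3]/C1CC1>>CC[C@@:5]12O[C@@H:4]([CH:1]=[CH:8]1)[N:7](C)[C@H:3]2C1CC1`. As drawn, from left to right, this step is a hetero-Diels-Alder reaction of a diene with a heterodienophile.

I read the left side. The five-membered ring holds one oxygen, and the two carbons beside that oxygen are C5 and C4. C5 carries the ethyl group. C4 carries a hydrogen. The partner has a double bond from C3 to N7, with the cyclopropyl group on C3 and the methyl group on N7.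

Now the right side. C5-C3 forms. C4-N7 forms. That makes two new bonds. C5-C8 drops to a single bond. C1-C4 drops to a single bond. C3-N7 drops to a single bond. C8-C1 rises to a double bond. The oxygen stays on C5 and C4 and now bridges them. The transition state is endo.

I fix the structures next. The saddle point and the minima on both sides were optimised at B3LYP-D3(BJ)/def2-SVP. Every other level is a single point on those structures. So I have three questions. How high is the barrier at each level? What reaction energy does each level give? How far does each barrier stand from the barrier at the geometry's own level?

I take the barrier now. Unless something else is named, barriers are counted from the separated molecules and given in electronic energy, in the gas phase, at B3LYP-D3(BJ)/def2-SVP. The calculation gives a barrier that comes to 28.2 kcal/mol in electronic energy above the separated molecules at B3LYP-D3(BJ)/def2-SVP in the gas phase. The single points begin with a barrier that comes to 31.5 kcal/mol in electronic energy above the separated molecules at M06-2X/def2-TZVP//B3LYP-D3(BJ)/def2-SVP in the gas phase. Next comes a barrier that comes to 30.2 kcal/mol in electronic energy above the separated molecules at ωB97M-V/def2-TZVP//B3LYP-D3(BJ)/def2-SVP in the gas phase. The third single point brings a barrier that comes to 32.9 kcal/mol in electronic energy above the separated molecules at ωB97X-D/def2-TZVP//B3LYP-D3(BJ)/def2-SVP in the gas phase.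

I turn to the two ends of the step. The optimised structures carry a reaction energy of 1.9 kcal/mol in electronic energy between the separate, relaxed molecules of the two sides at B3LYP-D3(BJ)/def2-SVP in the gas phase. The single points start with a reaction energy of 1.0 kcal/mol in electronic energy between the separate, relaxed molecules of the two sides at M06-2X/def2-TZVP//B3LYP-D3(BJ)/def2-SVP in the gas phase. Next I write down a reaction energy of -2.6 kcal/mol in electronic energy between the separate, relaxed molecules of the two sides at ωB97M-V/def2-TZVP//B3LYP-D3(BJ)/def2-SVP in the gas phase. The third entry is a reaction energy of 0.5 kcal/mol in electronic energy between the separate, relaxed molecules of the two sides at ωB97X-D/def2-TZVP//B3LYP-D3(BJ)/def2-SVP in the gas phase.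

That leaves the third question. I keep the same order of levels and set each barrier against the geometry's own level. In electronic energy in the gas phase, the change from B3LYP-D3(BJ)/def2-SVP to M06-2X/def2-TZVP//B3LYP-D3(BJ)/def2-SVP raises the barrier, counted from the separated molecules, by 3.3 kcal/mol. I write that down and take the next level. In electronic energy in the gas phase, the change from B3LYP-D3(BJ)/def2-SVP to ωB97M-V/def2-TZVP//B3LYP-D3(BJ)/def2-SVP raises the barrier, counted from the separated molecules, by 2.0 kcal/mol. One level remains. In electronic energy in the gas phase, the change from B3LYP-D3(BJ)/def2-SVP to ωB97X-D/def2-TZVP//B3LYP-D3(BJ)/def2-SVP raises the barrier, counted from the separated molecules, by 4.7 kcal/mol.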